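In the azide `N#CC[N:1]=[N+:6]=[N-:9]`, the substituted nitrogen N1 carries a cyanomethyl group, N6 is the central nitrogen and N9 is the bare terminal nitrogen. In the alkene `[CH2:2]=[C:3](C)C1CCCC1`, C2 is a methylene end, while C3 bears a methyl group and a cyclopentyl group. The two molecules are joined as drawn: `N#CC[N:1]=[N+:6]=[N-:9].C[C:3](C1CCCC1)=[CH2:2]>>C[C@:3]1(C2CCCC2)[N:1](CC#N)[N:6]=[N:9][CH2:2]1`. As drawn, from left to right, this step is a 1,3-dipolar cycloaddition of an azide to an alkene. The new bonds are N1-C3 and N9-C2, and the reacting atoms of the transition state form a ring of five atoms. C3-C2 drops to a single bond, and so does N1-N6.

From these structures one would expect the cyano group to make the azide somewhat more electrophilic. The forecaster reasoned that the two weakly donating alkyl groups on C3 should make the alkene nucleophilic enough to pair with such an azide. Those same two groups were expected to raise the barrier as C3 turns from planar to tetrahedral. Additions of azides to simple alkenes were expected to be sluggish. For the overall energy, the forecaster reasoned that two pi bonds would be traded for two new sigma bonds. It thought that the lost stabilisation of the azide and the new ring would temper the gain, but it still expected a clearly downhill step.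

Any height now needs a convention: unless something else is named, barriers are counted from the separated molecules and given in electronic energy, in the gas phase, at ωB97M-V/def2-TZVP//B3LYP-D3(BJ)/def2-SVP. The calculation places the saddle point at a barrier of 17.4 kcal/mol above the separated molecules, in electronic energy at ωB97M-V/def2-TZVP//B3LYP-D3(BJ)/def2-SVP in the gas phase. The blind forecast of 24.0 kcal/mol for the barrier in electronic energy above the separated molecules at ωB97M-V/def2-TZVP//B3LYP-D3(BJ)/def2-SVP in the gas phase lies 6.6 kcal/mol over the calculated value.

The separated molecules are one possible zero. The two partners also form a complex, and this minimum gives the same saddle point a barrier of 22.3 kcal/mol above the complex of the two partners, in electronic energy at ωB97M-V/def2-TZVP//B3LYP-D3(BJ)/def2-SVP in the gas phase. The same two zeros can also be compared where the geometries were optimised: counted from the complex of the two partners the barrier in electronic energy at B3LYP-D3(BJ)/def2-SVP in the gas phase is 6.7 kcal/mol higher than counted from the separated molecules. The depth of the complex is no sharp number here: in a double-zeta basis close partners borrow each other's basis functions, and that lowers both the complex and the transition state by a few kcal/mol against the separated molecules.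

The next question concerns the method alone, with every structure left as it stands. Across the levels on hand, with the saddle point and the minima on both sides kept as optimised at B3LYP-D3(BJ)/def2-SVP, the barrier in electronic energy above the separated molecules in the gas phase comes to 10.1 kcal/mol at B3LYP-D3(BJ)/def2-SVP, 8.7 kcal/mol at B3LYP-D3(BJ)/6-31G(d), 14.4 kcal/mol at M06-2X/6-31G(d), 14.4 kcal/mol at ωB97X-D/def2-SVP and 17.4 kcal/mol at ωB97M-V/def2-TZVP. Each change can also be taken singly. First, in electronic energy in the gas phase, the change from B3LYP-D3(BJ)/def2-SVP to B3LYP-D3(BJ)/6-31G(d)//B3LYP-D3(BJ)/def2-SVP lowers the barrier, counted from the separated molecules, by 1.4 kcal/mol. Next, in electronic energy in the gas phase, the change from B3LYP-D3(BJ)/def2-SVP to M06-2X/6-31G(d)//B3LYP-D3(BJ)/def2-SVP raises the barrier, counted from the separated molecules, by 4.3 kcal/mol. Finally, in electronic energy in the gas phase, the change from B3LYP-D3(BJ)/def2-SVP to ωB97X-D/def2-SVP//B3LYP-D3(BJ)/def2-SVP raises the barrier, counted from the separated molecules, by 4.3 kcal/mol.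

The path leads to the five-membered ring of `C[C@@]1(C2CCCC2)CN=NN1CC#N`. The step has a reaction energy of -29.0 kcal/mol between the minima at the two ends of the path, in electronic energy at ωB97M-V/def2-TZVP//B3LYP-D3(BJ)/def2-SVP in the gas phase. The path shows a reaction energy of -25.0 kcal/mol between the minima at the two ends of the path, in electronic energy at B3LYP-D3(BJ)/def2-SVP in the gas phase. The calculation finds a reaction energy of -34.1 kcal/mol between the separate, relaxed molecules of the two sides, in electronic energy at ωB97M-V/def2-TZVP//B3LYP-D3(BJ)/def2-SVP in the gas phase. The blind forecast of -25.0 kcal/mol for the reaction energy in electronic energy between the separate, relaxed molecules of the two sides at ωB97M-V/def2-TZVP//B3LYP-D3(BJ)/def2-SVP in the gas phase lies 9.1 kcal/mol over the calculated value.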